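Study notes, one pair. The methoxy member: `CO[C:5]1=[C:3](C)[CH2:8][S:4](=O)(=O)[CH2:1]1>>CO[C:5]([C:3](C)=[CH2:8])=[CH2:1].O=[S:4]=O`. The 2-methoxyphenyl member: `COc1ccccc1[C:5]1=[C:3](C)[CH2:8][S:4](=O)(=O)[CH2:1]1>>COc1ccccc1[C:5]([C:3](C)=[CH2:8])=[CH2:1].O=[S:4]=O`. The pair shown is made of two reactions of a single class: from left to right as drawn, a cheletropic loss of sulfur dioxide from a 3-sulfolene to a diene each time.

Same in both: the left-hand side is one molecule, a five-membered ring of C1, C5, C3, C8 and S4. S4 carries two oxygens, C3 carries a methyl group, and C5 and C3 share the ring's double bond. The right-hand side is two molecules, a diene and sulfur dioxide, and the sulfur dioxide is identical in both members.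

Bonds, told once for both members. Two bonds break, C8-S4 and C1-S4, and with them the ring is gone. C8-C3 rises to a double bond, C5-C1 rises to a double bond, and C3-C5 drops to a single bond. The diene on the right runs C1, C5, C3, C8, with C1 and C8 as its two methylene ends.

The one group that changes sits on C5. In the methoxy member it is a methoxy group, its oxygen bonded directly to C5. In the 2-methoxyphenyl member it is a benzene ring bonded to C5 through one ring carbon, with a methoxy group on the adjacent ring carbon, which puts that oxygen three bonds from C5. On the left C5 is a ring atom, on the right an inner carbon of the diene, and the group stands on it on both sides. C5 is itself an atom whose bonds change, and it is next to C1, the atom that loses its bond to S4.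

Either member's reaction energy is a difference between the separate, relaxed molecules of the two sides: right-hand side less left-hand side; the four reaction energies are electronic energies, computed for the gas phase; reaction energies are ranked with their signs, the more negative being the lower, and not ranked at 1.0 kcal/mol or less apart; the structures of reactants and products were optimised once, at B3LYP-D3(BJ)/def2-SVP, and both levels use them.

The methoxy member's reaction energy at B3LYP/def2-SVP amounts to -1.5 kcal/mol, the 2-methoxyphenyl member's to 5.9 kcal/mol; the two differ by 7.4 kcal/mol, with the methoxy member the lower.

For the reaction energy at B3LYP-D3(BJ)/def2-SVP the calculation returns 5.0 kcal/mol for the methoxy member and 12.3 kcal/mol for the 2-methoxyphenyl member; the methoxy member's reaction energy is the lower of the two, by 7.3 kcal/mol.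

The difference, the 2-methoxyphenyl member's reaction energy less the methoxy member's, is what a formal exchange would cost or give: the 2-methoxyphenyl member's reaction forwards together with the methoxy member's backwards.

As the level changes, the methoxy member's reaction energy shifts by +6.5 kcal/mol, the 2-methoxyphenyl member's by +6.4 kcal/mol; the difference between the two changes by 0.1 kcal/mol, from +7.4 kcal/mol to +7.3 kcal/mol.

Within the class (397 counted pairs from 293 reactions), a pair's difference changes by a median of 0.3 kcal/mol, against 7.8 kcal/mol for a reaction energy alone, both as sizes; in eight pairs out of ten the change is 0.9 kcal/mol or less; 300 pairs can be ranked at B3LYP/def2-SVP, and at B3LYP-D3(BJ)/def2-SVP the ranking is unchanged in 284, reversed in none and lost, as too close, in 16; that count includes this pair.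

Looking ahead to the next pair of this class, carry the difference at B3LYP/def2-SVP over unchanged; eight times out of ten the difference at B3LYP-D3(BJ)/def2-SVP lies within 0.9 kcal/mol of that; of the 300 ranked pairs the ranking survives in 284; single reaction energies are shifted at least twice as much, 7.8 kcal/mol against 0.3 kcal/mol in the median; whether either level is right in itself, these counts do not say.

Held against that rule, this pair's difference changes by 0.1 kcal/mol, within the rule's 0.9 kcal/mol; the ranking is the same both times: the methoxy member lies lower at B3LYP/def2-SVP and at B3LYP-D3(BJ)/def2-SVP.

How often such an estimate holds was counted on some computed cases of the class; for further cases it may hold less often.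

A basis as small as def2-SVP describes oxidised sulfur poorly. B3LYP-D3(BJ)/def2-SVP puts the reaction energies too low: on the same geometries ωB97M-V/def2-TZVP gives +14.5 kcal/mol for the methoxy member and +21.3 kcal/mol for the 2-methoxyphenyl member.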